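The forecaster thought at once that nothing in the aldehyde would help this fragmentation along. The starting molecule is `C[N:5]1C[C@H:1]1[CH:9]=[O:8]`, a three-membered ring holding N5 and C1, with a methyl group on N5 and a formyl group on C1. In the step, C1-C9 breaks, C9-H9 breaks and N5-H9 forms. The formyl carbon leaves with its oxygen as `[C-:9]#[O+:8]`, and the ring stays as `C[NH+:5]1[CH-:1]C1`, drawn with a positive charge on N5 and a negative charge on C1. The reacting atoms C1, C9, H9 and N5 close a ring of four.

How high should the barrier be? The forecaster reasoned that the formyl hydrogen would not be acidic. It reasoned that the lone pair on the ring nitrogen would be weakly basic and poorly oriented. The forecaster argued that the hydrogen would have to cross a tight ring of four atoms while the carbon-carbon bond also gives way. It therefore expected a barrier above those usual for hydrogen shifts.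

Where on the path should the saddle point lie? The forecaster judged that the charge-separated ring product would be costly to make, and it expected the step to be strongly uphill. The forecaster concluded that the transition state should be late.

What should the two bonds to hydrogen look like there? The forecaster pictured H9 as detached from C9 and already close to N5. It expected the transfer to be past its midpoint.

Now to the geometry that the calculation gives. The aldehyde begins with a C9-H9 distance of 1.12 Å at the reactant end of the path and a C1-C9 distance of 1.49 Å. The saddle point shows 1.19 Å for N5-H9 and 1.75 Å for C1-C9 and 1.67 Å for C9-H9 at the transition state. At the far end the calculation gives an N5-H9 distance of 1.04 Å at the product end of the path. The saddle point has a single imaginary frequency of 850i cm-1. In that motion, C9-H9 makes up 61% of the stretching of the three forming and breaking bonds in the imaginary mode, and N5-H9 makes up 36% of the stretching of the three forming and breaking bonds in the imaginary mode.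

How far has each bond changed at the saddle point? For what comes next, charges are IAO charges and bond orders are Wiberg bond orders in the IAO basis, at B3LYP-D3(BJ)/def2-SVP. According to the calculation, C9-H9 has covered 69% of the way to its product bond order at the transition state, and N5-H9 has covered 65% of the way to its product bond order. For the carbon-carbon bond, C1-C9 has covered 35% of the way to its product bond order. Over all of them, the three forming and breaking bonds have made 56% of their change in bond order on average. As for the course of the hydrogen transfer, along the path C9-H9 and N5-H9 change together, and the path has a single stage.

What does the climb cost? For the energies, the level is ωB97M-V/def2-TZVP//B3LYP-D3(BJ)/def2-SVP in the gas phase and the energies are given in electronic energy, unless something else is named; a barrier is counted from the minimum at the reactant end of the path. The calculation gives a barrier of 59.5 kcal/mol in electronic energy above the minimum at the reactant end of the path at ωB97M-V/def2-TZVP//B3LYP-D3(BJ)/def2-SVP in the gas phase. For the whole step it gives a reaction energy of 49.7 kcal/mol in electronic energy between the minima at the two ends of the path at ωB97M-V/def2-TZVP//B3LYP-D3(BJ)/def2-SVP in the gas phase.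

The guesses can now be taken one at a time. On the height: the blind forecast of 72.0 kcal/mol for the barrier in electronic energy above the minimum at the reactant end of the path at ωB97M-V/def2-TZVP//B3LYP-D3(BJ)/def2-SVP in the gas phase came out 12.5 kcal/mol too high. On the place of the saddle point: the blind forecast that the transition state would be late does not hold: the transition state is central. On the new bond to nitrogen: the blind forecast of 1.30 Å for N5-H9 at the transition state came out 0.11 Å too long, which counts as a hit. On the bond that the hydrogen leaves: the forecast of 1.40 Å for C9-H9 came out 0.27 Å too short.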